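Two molecules, and two named ways of joining them. The diene `Br/[CH:3]=[CH:4]/[CH:7]=[CH2:8]` meets the ring alkene `O=C1N(C2CC2)C(=O)[CH:1]=[CH:2]1`, and both paths begin from exactly this pair. What differs between the paths is a name, exo on one side and endo on the other, and the configuration of the product. The exo path ends in `O=C1N(C2CC2)C(=O)[C@@H:1]2[C@@H:3](Br)[CH:4]=[CH:7][CH2:8][C@H:2]12`, the endo path in `O=C1N(C2CC2)C(=O)[C@H:1]2[C@@H:3](Br)[CH:4]=[CH:7][CH2:8][C@@H:2]12`.

Read atom by atom, these two products have the same connections. C3 carries the bromine, and C3, C4, C7 and C8 are the four carbons of the diene chain. C1 and C2 are the two alkene carbons of the five-membered ring, which has a cyclopropyl group on its nitrogen.

What has to happen is therefore the same on both paths. Two bonds form, C8-C2 and C3-C1. C8-C7 drops to a single bond, C4-C3 drops to a single bond, C2-C1 drops to a single bond, and C7-C4 rises to a double bond. The new ring in the product holds C1, C2, C3, C4, C7 and C8, while the five-membered ring and the cyclopropyl group stay as drawn. At each transition state the reacting atoms form a ring of six atoms. Every bond named here belongs to both paths, and this list of bonds does nothing to tell them apart.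

A sceptic stops at this point, as several things are still open. Where on the path does each transition state lie? How high does each one stand? Once the heights are known, what can be said about how the two transition states differ? And what of the two products, which are different molecules and each have an energy of their own? The drawn structures alone cannot answer any of these, and each answer has to come from the calculation.

Position on the path comes before any height, and it needs its terms fixed. Bond orders are Wiberg bond orders in the IAO basis and charges are IAO charges, at B3LYP-D3(BJ)/def2-SVP. Where, then, do the two saddle points lie? The transition state is early in both paths.

Now the heights. Unless something else is named, an energy here is an electronic energy at ωB97M-V/def2-TZVP on geometries from B3LYP-D3(BJ)/def2-SVP in the gas phase, and a barrier is counted from the separated molecules. Both paths start from the same pair of molecules, and their barriers stand side by side in one statement. From the exo path to the endo path the barrier in electronic energy above the separated molecules at ωB97M-V/def2-TZVP//B3LYP-D3(BJ)/def2-SVP in the gas phase goes down by 3.3 kcal/mol, from 16.0 kcal/mol to 12.7 kcal/mol. The endo path is favoured over the exo path, of the paths computed.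

What, then, can be found at the transition states themselves? The places to look are the two new bonds, C8-C2 and C3-C1, and the four atoms that carry them, C8, C3, C2 and C1. The two paths are about the same in the share of its change in bond order that C8-C2 has made, the share of its change in bond order that C3-C1 has made, the charge on C8, the charge on C3, the charge on C2 and the charge on C1, all at the transition state.

The next question concerns the products. How much energy separates each of them from the starting pair? The reaction energy in electronic energy between the separate, relaxed molecules of the two sides at ωB97M-V/def2-TZVP//B3LYP-D3(BJ)/def2-SVP in the gas phase on the exo path, -52.3 kcal/mol, is lower than that on the endo path, -50.4 kcal/mol.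

One matter remains for a sceptic, and it concerns the method. The geometries come with barriers of their own, from the method that produced them. What are those barriers for the two paths? The barrier in electronic energy above the separated molecules at B3LYP-D3(BJ)/def2-SVP in the gas phase on the endo path, 5.5 kcal/mol, is lower than that on the exo path, 8.9 kcal/mol.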